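`CC1(C)[CH:6]=[CH:4][CH:1]=[CH:8]1.C[C:7](c1ccccc1)=[S:5]`

Question: which atoms does this step join, and which bonds are new and which are gone on the product side?

Next to C6 and C8 of `CC1(C)[CH:6]=[CH:4][CH:1]=[CH:8]1` stands the same ring carbon, which bears two methyl groups, while C7 of `C[C:7](c1ccccc1)=[S:5]` bears a methyl group and a phenyl group and is double-bonded to S5. The product side holds one molecule, `CC1(C)[C@@H:6]2[CH:4]=[CH:1][C@H:8]1[S:5][C@@:7]2(C)c1ccccc1`. As drawn, from left to right, this step is a hetero-Diels-Alder reaction of a diene with a thiocarbonyl compound.

The diene is a five-membered carbon ring made up of C6, C4, C1, C8 and the dimethyl carbon. C6 and C8 are the end carbons of the diene and C4 and C1 its inner carbons, and each of these four atoms carries one hydrogen. In the thiocarbonyl compound, C7 carries no hydrogen, and S5 has C7 as its sole neighbour.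

Two bonds form: C6-C7 joins one diene end to the thiocarbonyl carbon, and C8-S5 joins the other diene end to the sulfur. C6-C4 drops to a single bond. C1-C8 drops to a single bond. C4-C1 rises to a double bond. C7-S5 drops to a single bond.

The product is bicyclic: a six-membered ring runs through C6, C4, C1, C8, S5 and C7, and the dimethyl carbon bridges C6 and C8. S5 is now a ring sulfur between C7 and C8. C7 now has C6, S5, the methyl group and the phenyl group as its four neighbours. The product as drawn has a defined configuration at C6, C7 and C8.

The two levels differ in how the energy is computed, not in the structures: the geometries are those of B3LYP-D3(BJ)/def2-SVP; the comparison is of electronic energies in the gas phase; each reaction energy is taken between the separate, relaxed molecules of the two sides.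

The reaction energy of this step is -4.4 kcal/mol at B3LYP/def2-SVP, -18.6 kcal/mol at B3LYP-D3(BJ)/def2-SVP, a shift of -14.2 kcal/mol.

Over 160 counted steps of this class, shifts run from -14.2 kcal/mol to -7.9 kcal/mol in eight cases of ten, with a median of -11.5 kcal/mol; among those counted, this step lies at the lower end of that span.

With a further step of this class in hand, the reaction energy at B3LYP-D3(BJ)/def2-SVP is estimated as the one at B3LYP/def2-SVP less 11.5 kcal/mol, with a margin of 3.6 kcal/mol (how far that span reaches from its median); such a margin covers the move from one level to the other and says nothing of the error left at the second.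

On this step: -4.4 kcal/mol less 11.5 kcal/mol gives -15.9 kcal/mol; the value computed at B3LYP-D3(BJ)/def2-SVP is -18.6 kcal/mol; the difference, 2.7 kcal/mol, is inside the margin; without the median shift the two values lie 14.2 kcal/mol apart.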